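The ring of atoms in which the bonds change at the saddle point has five members, and the reaction as drawn carries their labels: `C=C/[CH:6]=[N+:5](/C)[O-:7].N#C[C:3]#[C:4]C#N>>C=C[C@@H:6]1[N:5](C)[O:7][C:4](C#N)=[C:3]1C#N`. The step drawn here, read from left to right, is a 1,3-dipolar cycloaddition of a nitrone to an alkyne.

Take the left side of the arrow. The nitrone, `C=C/[CH:6]=[N+:5](/C)[O-:7]`, brings three of these atoms in a row: C6, N5 and O7. C6 is double-bonded to N5, N5 carries the formal positive charge, and O7 carries the formal negative charge. The alkyne, `N#C[C:3]#[C:4]C#N`, brings the other two, C3 and C4, joined by a triple bond.

Now the groups on those atoms. N5 bears a methyl group. O7 is bonded to N5 and to nothing else. C6 bears one hydrogen and a vinyl group, so a carbon-carbon double bond sits right next to a reacting atom. That vinyl double bond is drawn unchanged on both sides of the arrow. C3 and C4 each bear one cyano group, and neither carbon bears a hydrogen.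

Next, the changes between the labelled atoms. Two new bonds form. C6-C3 joins the carbon end of the nitrone to one alkyne carbon, and O7-C4 joins the oxygen end to the other. Each end of the three-atom stretch, C6 and O7, takes one new bond, N5 in the middle takes none, and each alkyne carbon takes one. C6-N5 drops to a single bond. C3-C4 drops to a double bond. N5-O7 is drawn as a single bond on both sides of the arrow. The formal charges on N5 and O7 are gone on the right side.

The product, `C=C[C@@H:6]1[N:5](C)[O:7][C:4](C#N)=[C:3]1C#N`, has a five-membered ring. Going round it, C6 is bonded to N5, N5 to O7, O7 to C4, C4 to C3, and C3 back to C6. The one double bond in that ring is C3-C4, and each of its carbons keeps its cyano group. N5 keeps its methyl group. C6 keeps its hydrogen and its vinyl group, and it is now a stereocentre, drawn with one configuration.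

How far a bond has come means the share that it has made of its change in Wiberg bond order between the path's two ends; energies are electronic, at B3LYP-D3(BJ)/def2-SVP, in the gas phase, counted from the complex of the two partners. 12.0 kcal/mol is the barrier, -31.5 kcal/mol the reaction energy. The saddle point in numbers: C6-C3 2.31 Å (bond order 0.26) and O7-C4 1.88 Å (bond order 0.44). The 223 steps of its class, computed alike, have a median of 31% for how far the two forming bonds have come at the saddle point, and eight of ten lie between 28% and 33%; here it is 33% on the mean: this step lies at the upper edge of that span. Cut in two at their median reaction energy, -43.3 kcal/mol, these steps part so: the more downhill half has its saddle points at a median of 29%, the other half at 32%: in this class the bonds have come less far at the saddle points of the more downhill steps; this step is of the less downhill half. Three classes, computed alike and ordered by their median reaction energies, each with that median and, behind it, the median of how far the bonds have come at its saddle points: this step's own class, 223 steps: -43.3 kcal/mol, 31%; 43 steps of the kind a retro-Diels-Alder loss of an alkene from a bicyclooctadiene to an arene: -10.3 kcal/mol, 50%; 128 steps of the kind a loss of dihydrogen from a five-membered ring (a 1,4-elimination across the ring): +10.1 kcal/mol, 47%.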